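`C[C:7]#[N+:3][CH-:6]/[C:4](C1OCCO1)=[N:1]/C`

Which bonds have to be made and broken, C7-N1 among them, when `C[C:7]#[N+:3][CH-:6]/[C:4](C1OCCO1)=[N:1]/C>>C[c:7]1[n:3][cH:6][c:4](C2OCCO2)[n:1]1C` is read from left to right?

As drawn, from left to right, this step is a ring closure of a C-imidoyl nitrile ylide to an imidazole.

Take the bonds in turn. C7-N1 forms, and it is the one new bond, joining the two ends of the open chain. No bond breaks outright: the other three changes are changes of order. Written with localised bonds, the triple bond C7-N3 drops to a double bond, C6-C4 rises to a double bond, and C4-N1 drops to a single bond.

Now see what sits at each reacting atom in the reactant. C7 carries a methyl group and stands at one end of the chain, triply bonded to N3. N3 bears the formal positive charge and is joined to C6. C6 carries one hydrogen and bears the formal negative charge. C4, joined to C6 by a single bond, carries a saturated ring of two oxygens and three carbons, attached through the carbon that stands between the two oxygens. C4 is doubly bonded to N1, and N1, at the other end of the chain, carries a methyl group.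

The product is a neutral five-membered ring of three carbons and two nitrogens, with both formal charges gone. The new bond links the methyl-bearing C7 to the methyl-bearing N1, while C6 keeps its hydrogen and C4 its oxygen ring.

Geometries from B3LYP-D3(BJ)/def2-SVP; on them electronic energies in the gas phase, barriers from the reactant at its lowest located minimum. -1.3 kcal/mol: by so much this step's barrier moves from M06-2X/def2-TZVP, 2.0 kcal/mol, to ωB97M-V/def2-TZVP, 0.7 kcal/mol. Over 40 steps of the class, computed alike, that change has a median of -1.4 kcal/mol; its middle eight tenths run from -1.9 kcal/mol to +1.0 kcal/mol: this step lies inside that span. The barrier at M06-2X/def2-TZVP with the class's median added came within 2.4 kcal/mol of the barrier at ωB97M-V/def2-TZVP in eight of ten or more of these steps: allow for as much on a next step of the class. For this step too the sum came within the allowance: 0.6 kcal/mol, 0.1 kcal/mol from its barrier at ωB97M-V/def2-TZVP; taken as it is, the barrier at M06-2X/def2-TZVP misses that at ωB97M-V/def2-TZVP by 1.3 kcal/mol; this step is one of the 40 steps counted.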